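Question: how does the addition of `CC(C)(C)[N:7]=[N+:8]=[N-:5]` to `C[C:3]1=[CH:9]C1` run along its path, where does the transition state lie, and how high is the barrier?

The reacting atoms form a ring of five atoms at the transition state: N7, N8, N5, C3 and C9. With labels the reaction is `CC(C)(C)[N:7]=[N+:8]=[N-:5].C[C:3]1=[CH:9]C1>>CC(C)(C)[N:7]1[N:8]=[N:5][C@:3]2(C)C[C@H:9]12`. In the azide, N7 bears the tert-butyl group, N8 is the central nitrogen with the formal positive charge, and N5 is the terminal nitrogen with the formal negative charge. In the other partner, C3 and C9 are the two doubly bonded carbons of a three-membered ring; C3 bears a methyl group and C9 a hydrogen. The product `CC(C)(C)[N:7]1[N:8]=[N:5][C@:3]2(C)C[C@H:9]12` keeps the three-membered ring and shares its C9-C3 edge with a new ring that holds all three nitrogens.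

Reading the drawn structures gives the list of changes. N7-C9 forms. N5-C3 forms. C9-C3 drops to a single bond, and N7-N8 drops to a single bond as well. N8-N5 remains a double bond in the drawing of the product.

Three things are open. How many stages does the path have? Where on it does the transition state lie? And how far have the two new bonds come when the energy is at its top?

On the words used below, bond orders are Wiberg bond orders in the IAO basis and charges are IAO charges. On the energies, barriers are counted from the complex of the two partners; unless something else is named they are given in electronic energy, in the gas phase, at B3LYP-D3(BJ)/def2-SVP.

As to the shape, the path has a single stage. The place to look at near the reactant end is the pair of gaps between the ends of the azide and the two ring carbons: 24% into the stretch of the path in which the bonds change, the electronic energy at B3LYP-D3(BJ)/def2-SVP in the gas phase stands at 14.0 kcal/mol above the complex of the two partners; N7-C9 is 2.31 Å long (bond order 0.18), N5-C3 is 2.34 Å long (0.18).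

The saddle point comes next on the way, and the transition state lies at 33% of the stretch of the path in which the bonds change. By the measure of bond change, judged by how far the bond changes have come, the transition state is early. Comparing the two new bonds there, N7-C9 and N5-C3 are about equally far along at the transition state. The midpoint of each bond's change is located separately: N7-C9 is half changed at 52% of the stretch of the path in which the bonds change, and N5-C3 is half changed at 51% of that stretch.

Beyond these midpoints, the thing to watch is again the same pair of nitrogen-carbon contacts, now on the product side of the path, and where the energy stands relative to the starting complex. In the calculation, 76% into the stretch of the path in which the bonds change, the electronic energy at B3LYP-D3(BJ)/def2-SVP in the gas phase stands at 11.3 kcal/mol below the complex of the two partners; N7-C9 is 1.80 Å long (bond order 0.78), N5-C3 is 1.71 Å long (0.82).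

What remains is the height of the climb itself. The path's own level yields a barrier of 14.8 kcal/mol in electronic energy above the complex of the two partners at B3LYP-D3(BJ)/def2-SVP in the gas phase. A single-point energy on the same geometries yields a barrier of 18.8 kcal/mol in electronic energy above the complex of the two partners at ωB97M-V/def2-TZVP//B3LYP-D3(BJ)/def2-SVP in the gas phase.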